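The forecaster's first look goes to this drawing, and we put it on the board as well: `CC(=O)[C:8]1=[CH:6][CH:1]=[CH:5][CH2:9][S:4]1>>CC(=O)[C:8](/[CH:6]=[CH:1]\[CH:5]=[CH2:9])=[S:4]`. The step drawn here, read from left to right, is a six-electron ring opening of a 2H-thiopyran, in which the bond from sulfur to the saturated ring carbon breaks, to an open-chain thiocarbonyl compound with a cis middle double bond.

Let us read the drawing together, unhurried. On the left we have a six-membered ring made of S4, C9, C5, C1, C6 and C8. C9 is the methylene carbon, joined to S4 and to C5. C8 stands on the other side of sulfur and carries the acetyl group. The ring holds carbon-carbon double bonds between C8 and C6 and between C1 and C5. On the right the S4-C9 bond is lost, and S4 is doubly bonded to C8. Carbon-carbon double bonds now stand between C6 and C1 and between C5 and C9, and C9 is a methylene end of the open chain. The acetyl group stays on C8, and no hydrogen changes its place.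

What might one forecast from this alone? The forecaster reasoned that the acetyl group on C8 would conjugate with the new carbon-sulfur double bond, and that this would pull the barrier down. The forecaster argued that the thiocarbonyl would be a weak pi bond next to the carbon-carbon pi bond consumed, a mistaken tally, since on balance no carbon-carbon pi bond is lost and the bond given up is the S4-C9 sigma bond. On the forecaster's tally, the open form should therefore lie above the ring. Sulfur's long bonds should allow a much stretched sulfur-carbon contact at the transition state. That climb to the open form should push the transition state toward the product side, and the forecaster concluded that it would be late. The forecaster guessed one figure for the barrier and one for the S4-C9 distance at the transition state.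

Now we turn to the calculation, beginning with a word on terms: unless something else is named, an energy here is an enthalpy at ωB97M-V/def2-TZVP on geometries from B3LYP-D3(BJ)/def2-SVP in the gas phase and a barrier is counted from the reactant at its lowest located minimum. Comparing the two ends of the step, we write up a 22.3 kcal/mol reaction energy in enthalpy between the reactant and the product, each at its lowest located minimum at ωB97M-V/def2-TZVP//B3LYP-D3(BJ)/def2-SVP in the gas phase. The path has a single stage. For the height of that path we write up a 31.5 kcal/mol barrier in enthalpy above the reactant at its lowest located minimum at ωB97M-V/def2-TZVP//B3LYP-D3(BJ)/def2-SVP in the gas phase. The blind forecast of 32.0 kcal/mol for the barrier in enthalpy above the reactant at its lowest located minimum at ωB97M-V/def2-TZVP//B3LYP-D3(BJ)/def2-SVP in the gas phase came out 0.5 kcal/mol too high, which counts as a hit.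

Let us take the breaking bond next. The calculation has an S4-C9 distance of 1.83 Å at the reactant end of the path, and the optimised saddle point has an S4-C9 distance of 2.61 Å at the transition state. The forecast of 2.35 Å for S4-C9 came out 0.26 Å too short.

The rest of the board needs bond orders and charges, and here bond orders are Wiberg bond orders in the IAO basis and charges are IAO charges, at B3LYP-D3(BJ)/def2-SVP. We write S4 with a charge of 0.16 e at the reactant end of the path and, beside it, S4 with a charge of -0.04 e at the transition state. For its partner we write C9 with a charge of -0.32 e at the reactant end of the path and C9 with a charge of -0.21 e at the transition state.

Along the chain, at the sulfur end, the saddle point has a bond order of 1.52 for S4-C8, and at the methylene end it has a bond order of 1.57 for C9-C5. In the carbon chain we find a bond order of 1.48 for C1-C6, a bond order of 1.32 for C5-C1 and a bond order of 1.32 for C6-C8. That leaves the breaking bond, with a bond order of 0.31 for S4-C9, and S4-C9 has covered 75% of the way to its product bond order. The blind forecast that the transition state would be late holds: this is a late transition state.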